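Look at the drawing with me before any energy comes up. The reactant is `C[C:3]([O:1][C@H:6](C1OCCO1)[CH:7]=[CH2:5])=[CH2:2]`. O1 is the ether oxygen between two carbon fragments. On one side it is bonded to C3, which carries a methyl group and is double-bonded to the methylene end C2. On the other side it is bonded to C6, which carries a five-membered ring with two oxygen atoms, and which is also joined to C7 of the vinyl group that ends in C5. Which bonds must change to reach `C[C:3](=[O:1])[CH2:2][CH2:5]/[CH:7]=[CH:6]/C1OCCO1`? C2-C5 forms and O1-C6 breaks. Alongside, C3-O1 rises to a double bond, C6-C7 rises to a double bond, C2-C3 drops to a single bond, and C7-C5 drops to a single bond. At the transition state the reacting atoms make a ring of six atoms, a chair.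

How high would you put the climb from the drawing alone? The forecaster reasoned that the methyl group on C3 would steady the developing ketone and take the barrier down somewhat. It thought that the acetal ring on C6 would help a partial positive charge there only slightly and might push the barrier up a touch. On balance the forecaster expected a value just under that of an unsubstituted ether of this kind. For the reaction energy, the forecaster argued that trading the ether linkage for a ketone carbonyl should pay well, and that the internal trans alkene should add further gain over the terminal vinyl group.

Now you need a convention: energies are given in electronic energy at ωB97M-V/def2-TZVP//B3LYP-D3(BJ)/def2-SVP in the gas phase, unless something else is named, and a barrier is counted from the reactant at its lowest located minimum. The saddle point then stands at a barrier in electronic energy above the reactant at its lowest located minimum at ωB97M-V/def2-TZVP//B3LYP-D3(BJ)/def2-SVP in the gas phase that comes to 30.9 kcal/mol. On the height of the climb, the blind forecast of 27.0 kcal/mol for the barrier in electronic energy above the reactant at its lowest located minimum at ωB97M-V/def2-TZVP//B3LYP-D3(BJ)/def2-SVP in the gas phase was 3.9 kcal/mol too low. The blind forecast of -18.0 kcal/mol for the reaction energy in electronic energy between the separate, relaxed molecules of the two sides at ωB97M-V/def2-TZVP//B3LYP-D3(BJ)/def2-SVP in the gas phase was 2.3 kcal/mol too high.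

What happens as you change the kind of energy? With zero-point energy included you get a barrier in electronic energy with zero-point energy above the reactant at its lowest located minimum at ωB97M-V/def2-TZVP//B3LYP-D3(BJ)/def2-SVP in the gas phase that comes to 29.9 kcal/mol. Next in line, going from electronic energy to enthalpy at B3LYP-D3(BJ)/def2-SVP in the gas phase lowers the barrier, counted from the reactant at its lowest located minimum, by 1.6 kcal/mol. One step on, going from electronic energy to free energy (harmonic, 1 atm) at B3LYP-D3(BJ)/def2-SVP in the gas phase moves the barrier, counted from the reactant at its lowest located minimum, by 0.4 kcal/mol, which counts as about the same. The standard state of a free energy for dissolved species is a fixed reference concentration of one mole per litre in place of a reference pressure. With that state and the low modes damped, the calculation finds a barrier in free energy (low modes after Grimme, 1 M) above the reactant at its lowest located minimum at ωB97M-V/def2-TZVP//B3LYP-D3(BJ)/def2-SVP in the gas phase that comes to 30.6 kcal/mol.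

And from where do you count? Starting at the other zero, you have a barrier in electronic energy above the minimum at the reactant end of the path at ωB97M-V/def2-TZVP//B3LYP-D3(BJ)/def2-SVP in the gas phase that comes to 28.4 kcal/mol.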